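Look at the two molecules on the board, `C1C[C:3](=[O+:6][O-:9])C1` and `COCCC[SH:7]`. The one on the left is built on a ring of four carbons. One ring carbon, C3, has two ring methylene groups as its neighbours, and it carries a chain of two oxygens: O6 sits directly on C3 through a double bond and bears a formal positive charge, and O9 sits on O6 at the end of the chain and bears a formal negative charge. Now the second molecule. You see S7 with H7 on it, and on the other side of S7 a chain of three methylene groups that ends in a methoxy group.

Here is the step as drawn: `C1C[C:3](=[O+:6][O-:9])C1.COCCC[SH:7]>>COCCC[S:7][C:3]1([O:6][OH:9])CCC1`. The step drawn here, read from left to right, is an addition of the S-H bond of a single thiol molecule across a carbonyl oxide, computed in the gas phase.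

Compare the two sides of the arrow and count. C3-S7 forms and O9-H7 forms, which makes two new bonds. S7-H7 breaks. C3-O6 drops to a single bond. On the right you find C3 carrying S7 and O6, and the chain runs on from O6 to O9 and ends in H7. The ring and the methoxy end stand as drawn on both sides.

Three things are open as we go: the place of the transition state, the height of the barrier, and the way the bonds share out their changes. Two conventions come next, and then we walk along the path. By bond order is meant the Wiberg bond order in the IAO basis. Unless something else is named, an energy here is an electronic energy at B3LYP-D3(BJ)/def2-SVP in the gas phase and a barrier is counted from the complex of the two partners.

Where does the transition state lie? The transition state is reached at 23% of the stretch of the path in which the bonds change. Turn to C3-S7, O9-H7 and S7-H7 at that place. The point at 23% of the stretch of the path in which the bonds change has an electronic energy at B3LYP-D3(BJ)/def2-SVP in the gas phase of 3.6 kcal/mol above the complex of the two partners, with 2.79 Å for C3-S7 (bond order 0.20), 1.44 Å for O9-H7 (0.28), 1.49 Å for S7-H7 (0.68).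

How high is the barrier, then? The calculation gives a 3.6 kcal/mol barrier above the complex of the two partners, in electronic energy at B3LYP-D3(BJ)/def2-SVP in the gas phase. Right beside it stands a 4.7 kcal/mol barrier above the complex of the two partners, in electronic energy at ωB97M-V/def2-TZVP//B3LYP-D3(BJ)/def2-SVP in the gas phase.

How far have the bond changes come at that saddle point? Judged by how far the bond changes have come at the transition state, 23% on average (under 40% early, over 60% late), the transition state is early; the per cent of the stretch says where it lies on the way, which is another measure.

Now to H7, which has to leave S7 for O9. Do O9-H7 and S7-H7 change together or one after the other? Along the path O9-H7 and S7-H7 change together. And C3-S7, where does it reach the midpoint of its change? C3-S7 reaches half of its change at 39% of the stretch of the path in which the bonds change. Along the path the bonds change in one stage.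

Take the next stop on the stretch, and keep your eye on S7, H7 and O9. The point at 51% of the stretch of the path in which the bonds change has an electronic energy at B3LYP-D3(BJ)/def2-SVP in the gas phase of 6.5 kcal/mol below the complex of the two partners, with 2.53 Å for C3-S7 (bond order 0.57), 1.02 Å for O9-H7 (0.69), 1.97 Å for S7-H7 (0.21).

The path goes on beyond the point at 51% of that stretch: the energy there is still 24.8 kcal/mol above the minimum at the product end of the path. The step has a -31.3 kcal/mol reaction energy between the minima at the two ends of the path, in electronic energy at B3LYP-D3(BJ)/def2-SVP in the gas phase.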